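In `F[c:4]1nc[cH:5][n:3][n:9]1.COc1ccc(C[C:7]#[CH:1])cc1>>COc1ccc(C[c:7]2[cH:5]cn[c:4](F)[cH:1]2)cc1.[N:3]#[N:9]`, two bonds have to form, C4-C1 and C5-C7, and two have to break, C4-N9 and N3-C5. The ring of `F[c:4]1nc[cH:5][n:3][n:9]1` has six atoms. Going round it from C4, the path runs over N9 and N3 to C5 on one side and over a nitrogen and a carbon to C5 on the other. C4 bears the fluorine, and C5 bears a hydrogen. C1 and C7 are the two carbons of the triple bond of `[CH:1]#[C:7]Cc1ccc(OC)cc1`; C1 bears a hydrogen, and C7 bears the methylene group that links it to the methoxy-substituted benzene ring. In `COc1ccc(C[c:7]2[cH:5]cn[c:4](F)[cH:1]2)cc1`, C4, C1, C7 and C5 all belong to one new ring, and N3 and N9 leave as `N#N`. How high is the saddle point between these two ends? Is there one answer to that, and what becomes of the answer when the kind of energy changes or when the count starts from another point?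

As drawn, from left to right, this step is a Diels-Alder reaction of a triazine or pyridazine with an alkyne in which dinitrogen leaves in the same kinetic step. From the saddle point the path followed at this level leads down to the aromatic ring and dinitrogen; at the bicyclic adduct's geometry, far below the saddle point, it crosses a nearly flat shelf, falling only a little, without stopping at a minimum: on this path cycloaddition and loss of dinitrogen are one step.

Any height needs a convention. What follows is electronic energy at ωB97M-V/def2-TZVP on geometries from B3LYP-D3(BJ)/def2-SVP in the gas phase, with each barrier counted from the separated molecules, wherever nothing else is named. The saddle point of the step carries a 20.6 kcal/mol barrier in electronic energy above the separated molecules at ωB97M-V/def2-TZVP//B3LYP-D3(BJ)/def2-SVP in the gas phase. The next kind of energy brings in the zero-point energy. Here the saddle point carries a 21.4 kcal/mol barrier in electronic energy with zero-point energy above the separated molecules at ωB97M-V/def2-TZVP//B3LYP-D3(BJ)/def2-SVP in the gas phase. Next comes a 20.8 kcal/mol barrier in enthalpy above the separated molecules at ωB97M-V/def2-TZVP//B3LYP-D3(BJ)/def2-SVP in the gas phase. After it stands a 35.1 kcal/mol barrier in free energy (harmonic, 1 atm) above the separated molecules at ωB97M-V/def2-TZVP//B3LYP-D3(BJ)/def2-SVP in the gas phase. The treatment of low modes after Grimme places the entropy of each vibration between that of a harmonic oscillator and that of a free rotor, closer to the rotor the softer the vibration, while zero-point energy and enthalpy stay harmonic. Under that treatment the saddle point carries a 35.9 kcal/mol barrier in free energy (low modes after Grimme, 1 atm) above the separated molecules at ωB97M-V/def2-TZVP//B3LYP-D3(BJ)/def2-SVP in the gas phase. The standard state is the last thing varied among the kinds of energy. The harmonic treatment then gives a 33.2 kcal/mol barrier in free energy (harmonic, 1 M) above the separated molecules at ωB97M-V/def2-TZVP//B3LYP-D3(BJ)/def2-SVP in the gas phase. The low-mode treatment gives a 34.0 kcal/mol barrier in free energy (low modes after Grimme, 1 M) above the separated molecules at ωB97M-V/def2-TZVP//B3LYP-D3(BJ)/def2-SVP in the gas phase.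

So far every count has started from the separated molecules. The two partners also form a complex, and that minimum offers a second zero. From the complex, the saddle point carries a 28.5 kcal/mol barrier in electronic energy above the complex of the two partners at ωB97M-V/def2-TZVP//B3LYP-D3(BJ)/def2-SVP in the gas phase. The low-mode treatment from the same zero gives a 30.2 kcal/mol barrier in free energy (low modes after Grimme, 1 atm) above the complex of the two partners at ωB97M-V/def2-TZVP//B3LYP-D3(BJ)/def2-SVP in the gas phase. How far apart do the two zeros lie? Counted from the complex of the two partners the barrier in electronic energy at B3LYP-D3(BJ)/def2-SVP in the gas phase is 10.3 kcal/mol higher than counted from the separated molecules. Keep basis-set superposition in mind: with a double-zeta basis, partners that sit close use each other's basis functions, so the complex and the saddle point both come out a few kcal/mol too low relative to the separated molecules.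

Where the step leads is the last question. The step has a reaction energy that comes to -96.4 kcal/mol in electronic energy between the minima at the two ends of the path at ωB97M-V/def2-TZVP//B3LYP-D3(BJ)/def2-SVP in the gas phase. The same path has a reaction energy that comes to -93.2 kcal/mol in electronic energy between the minima at the two ends of the path at B3LYP-D3(BJ)/def2-SVP in the gas phase.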